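`N#CC[C:2]#[N+:7][S-:1].CO[C:4]1=[CH:8]CCC1=O>>CO[C@:4]12C(=O)CC[C@H:8]1[C:2](CC#N)=[N:7][S:1]2`

`C[C:2]#[N+:7][S-:1].CO[C:4]1=[CH:8]CCC1=O>>CO[C@@:4]12C(=O)CC[C@@H:8]1[C:2](C)=[N:7][S:1]2`

Read from left to right, both reactions drawn here are of one class: each is a 1,3-dipolar cycloaddition of a nitrile sulfide to an alkene.

The two structures differ in one group, the one on C2: a cyanomethyl group in the cyanomethyl member, a methyl group in the methyl member. In each member the nitrile sulfide is a chain of three atoms, C2, N7 and S1, drawn with a triple bond C2-N7, a formal positive charge on N7 and a formal negative charge on S1. The alkene partner is the same molecule in both members. It is a cyclopentenone, a five-membered ring ketone. A methoxy group stands on C4, the ring carbon bonded to the carbonyl carbon, and C4 is double-bonded to C8, which bears one hydrogen. In both reactions C2-C8 forms and S1-C4 forms. As drawn, no bond breaks: C2-N7 drops to a double bond and C8-C4 drops to a single bond. The changed group sits directly on C2, an atom that takes up a new bond; in the cyanomethyl member a methylene carbon links the cyano group to C2. Each product is neutral and holds two fused five-membered rings. One is the carbocycle of the ketone; the other runs through S1, N7, C2, C8 and C4, with the varied group still on C2.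

The energies at both levels rest on the geometries optimised at B3LYP-D3(BJ)/def2-SVP; the zero of both barriers is the separated molecules; electronic energy and the gas phase apply to every barrier here; at 1.0 kcal/mol or less a gap counts as too close to call. The cyanomethyl member's barrier stands at 5.8 kcal/mol and the methyl member's at 9.6 kcal/mol at M06-2X/def2-TZVP; the cyanomethyl member's is the lower by 3.8 kcal/mol. The cyanomethyl member comes to a barrier of 4.7 kcal/mol at ωB97M-V/def2-TZVP, the methyl member to one of 8.3 kcal/mol; the cyanomethyl member's is the lower by 3.6 kcal/mol. From M06-2X/def2-TZVP to ωB97M-V/def2-TZVP the cyanomethyl member's barrier moves by -1.1 kcal/mol and the methyl member's by -1.3 kcal/mol; the gap between the two, counted as the methyl member's barrier less the cyanomethyl member's, changes from +3.8 kcal/mol to +3.6 kcal/mol, by 0.2 kcal/mol. Across 1,039 counted pairs of 586 reactions in this class, a gap moves by 0.3 kcal/mol in the median where a barrier moves by 1.3 kcal/mol (sizes alone), and by 0.5 kcal/mol or less in eight pairs of ten; 696 of the pairs have a gap that is called at M06-2X/def2-TZVP: at ωB97M-V/def2-TZVP the order is kept in 641 of these, turned round in none and too close to call in 55; this pair is one of those counted. When a further pair of the class is taken up, the estimate of the gap at ωB97M-V/def2-TZVP is the gap at M06-2X/def2-TZVP, to within 0.5 kcal/mol in eight cases of ten; a single barrier is another matter: its median move, 1.3 kcal/mol, is at least twice the gap's, 0.3 kcal/mol; these numbers are on the change of level alone, not on how true either level is. This pair's own move of the gap, 0.2 kcal/mol, lies within the 0.5 kcal/mol that covers eight cases of ten; the order of the two holds, with the cyanomethyl member the lower at M06-2X/def2-TZVP as at ωB97M-V/def2-TZVP.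

How often such an estimate holds was counted on some computed cases of the class; for further cases it may hold less often.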